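At the reactant end of the path stand two partners, and the reaction as drawn is `[CH:9]#[N+:3][S-:5].CCS(=O)(=O)[C:6]#[N:7]>>CCS(=O)(=O)[c:6]1[s:5][n:3][cH:9][n:7]1`. The step drawn here, read from left to right, is a 1,3-dipolar cycloaddition of a nitrile sulfide to a nitrile.

The nitrile sulfide, `[CH:9]#[N+:3][S-:5]`, is a chain of three heavy atoms: C9 carries one hydrogen and a triple bond to N3, N3 holds a formal positive charge, and S5 at the other end holds a formal negative charge. The nitrile, `CCS(=O)(=O)[C:6]#[N:7]`, has a sulfonyl group with an ethyl chain on C6, and C6 is joined to N7 by a triple bond.

Two bonds form, C9-N7 and S5-C6. Each links an end of the nitrile sulfide to an end of the cyano group. The product, `CCS(=O)(=O)[c:6]1[n:7][cH:9][n:3][s:5]1`, carries a five-membered ring, with the sulfonyl group as a substituent on it. In that ring S5 is bonded to N3 and C6, and C9 to N3 and N7. C9-N3 and N7-C6, triple bonds at the reactant end, are ring bonds in the drawing, and the two formal charges are gone. What stays open is how the energy runs along the way from one drawing to the other.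

In what comes, energies are given in electronic energy at B3LYP-D3(BJ)/def2-SVP in the gas phase, unless something else is named, and a barrier is counted from the complex of the two partners. Also, the bond orders are of Wiberg's kind, in the IAO basis and the charges are IAO charges.

Where do C9 and N7, and S5 and C6, stand near the start of the stretch in which the bonds change? In the calculation, at 1% of the stretch of the path in which the bonds change the electronic energy at B3LYP-D3(BJ)/def2-SVP in the gas phase is 1.9 kcal/mol above the complex of the two partners, with C9-N7 at 2.69 Å (bond order 0.05), S5-C6 at 2.71 Å (0.14).

Where does the transition state lie? The transition state lies at 29% of the stretch of the path in which the bonds change. Judged by how far the bond changes have come at the transition state, 17% on average (under 40% early, over 60% late), the transition state is early; the per cent of the stretch says where it lies on the way, which is another measure.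

How high does that transition state stand? The calculation finds a 3.9 kcal/mol barrier in electronic energy above the complex of the two partners at B3LYP-D3(BJ)/def2-SVP in the gas phase. Beside it stands a 5.8 kcal/mol barrier in electronic energy above the complex of the two partners at ωB97M-V/def2-TZVP//B3LYP-D3(BJ)/def2-SVP in the gas phase. The path has a single stage.

Back to the atoms C9, N7, S5 and C6. What lengths and bond orders do C9-N7 and S5-C6 have near the close of the stretch? Along the computed path, at 97% of the stretch of the path in which the bonds change the electronic energy at B3LYP-D3(BJ)/def2-SVP in the gas phase is 49.7 kcal/mol below the complex of the two partners, with C9-N7 at 1.40 Å (bond order 1.20), S5-C6 at 1.86 Å (1.09).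

The point at 97% of that stretch is not the path's end: its energy stands 7.6 kcal/mol above the minimum at the product end of the path. The step as a whole comes to a -57.3 kcal/mol reaction energy in electronic energy between the minima at the two ends of the path at B3LYP-D3(BJ)/def2-SVP in the gas phase.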